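`[H]/[N:3]=[CH:8]/[CH:9]1C[C:1]1(N)[CH3:4]`

With N3-H4 to be made and C4-H4 and C1-C9 to be broken in `[H]/[N:3]=[CH:8]/[CH:9]1C[C:1]1(N)[CH3:4]>>N[C:1](C/[CH:9]=[CH:8]\[NH2:3])=[CH2:4]`, how high is the barrier of this step? A hydrogen-nitrogen bond forms, a carbon-carbon bond breaks, a carbon-hydrogen bond breaks, two carbon-carbon single bonds become double bonds and a carbon-nitrogen double bond becomes a single bond: this pattern the step shares with the other members of its class, steps that start from one molecule, all from a public data set, all recomputed at one level. The sorting looks at the changing bonds and at which of them share an atom, at nothing beyond in the molecule; the members hold up to 9 non-hydrogen atoms. The reactant is one molecule built on a three-membered carbon ring of C1, C9 and an unlabelled methylene carbon. C1 carries an amino group and the methyl carbon C4, and H4 is one of the three hydrogens of C4. C9 carries one hydrogen and the side chain C8, a carbon with one hydrogen, joined by a double bond to N3, which bears one hydrogen of its own. In the step, C4-H4 breaks and N3-H4 forms, so H4 passes from carbon to nitrogen. C1-C9 breaks, and the three-membered ring opens. C1-C4 rises to a double bond, C8-C9 rises to a double bond, and N3-C8 drops to a single bond. At the saddle point the reacting atoms N3, C8, C9, C1, C4 and H4 form a ring of six atoms. The product is an open chain: C1 bears its amino group and the methylene end C4, the new double bond at C8 and C9 is drawn cis, and N3 is an amino group on C8. One level throughout, B3LYP-D3(BJ)/def2-SVP, gas phase, geometries and harmonic frequencies included; in this class one molecule passes through the saddle point; each barrier is taken from the minimum at the reactant end of the path. At absolute zero the vibrations still hold energy, the zero-point energy; its change up to the saddle point corrects the electronic barrier. The electronic barrier of this step, 19.5 kcal/mol, becomes 16.4 kcal/mol with zero-point energy: the correction amounts to -3.1 kcal/mol. In the 33 steps counted for this class the median correction is -4.7 kcal/mol, four in five from -5.4 kcal/mol to -3.7 kcal/mol; this step's correction lies over that range. For a further step of the class: its electronic barrier less 4.7 kcal/mol, margin 1.0 kcal/mol: enough in at least four of five counted steps. What the median correction gives here, 14.8 kcal/mol, misses the computed 16.4 kcal/mol by 1.6 kcal/mol: outside the margin. B3LYP-D3(BJ)/def2-SVP puts this step's electronic barrier too low: on the same geometries ωB97M-V/def2-TZVP gives 27.7 kcal/mol.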